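Trifluoromethyl member: `CC/[CH:7]=[N+:8](/C)[O-:2].FC(F)(F)[CH:4]=[CH2:6]>>CC[C@@H:7]1[N:8](C)[O:2][C@@H:4](C(F)(F)F)[CH2:6]1`. Methyl member: `CC/[CH:7]=[N+:8](/C)[O-:2].C[CH:4]=[CH2:6]>>CC[C@@H:7]1[N:8](C)[O:2][C@@H:4](C)[CH2:6]1`.

The pair shown is made of two reactions of a single class: each time, from left to right as drawn, a 1,3-dipolar cycloaddition of a nitrone to an alkene.

Same in both reactions: the left-hand side holds the nitrone, with a C7-N8 double bond, a positive formal charge on N8 and a negative one on O2. Beside it stands an alkene whose double bond joins the methylene end C6 to C4. The right-hand side of each reaction is one molecule built around a five-membered ring, running C7, N8, O2, C4, C6 and back to C7. Two bonds form, the same two in both members: C7-C6 and O2-C4. C7-N8 drops to a single bond, and C6-C4 drops to a single bond. The formal charges on N8 and O2 are gone, and the ring is drawn neutral. The one group that is changed sits on C4: a trifluoromethyl group in the trifluoromethyl member, a methyl group in the methyl member. On the left-hand side the group is attached directly to the alkene carbon C4, an atom whose bonds change. On the right-hand side it is attached to that same atom, now a ring carbon bonded to O2 and C6.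

Only the level changes; the reaction energies stay electronic and in the gas phase; the structures of reactants and products were optimised once, at B3LYP-D3(BJ)/def2-SVP, and both levels use them; two reaction energies within 1.0 kcal/mol of each other are too close to call; otherwise the more negative one is named as the lower; one definition serves both members: right-hand side less left-hand side, taken between the separate, relaxed molecules of the two sides.

At B3LYP-D3(BJ)/def2-SVP, -31.9 kcal/mol is computed as the reaction energy of the trifluoromethyl member, -30.6 kcal/mol as that of the methyl member: the trifluoromethyl member is lower in reaction energy by 1.3 kcal/mol.

The reaction energies at B3LYP-D3(BJ)/def2-TZVP are -23.5 kcal/mol (the trifluoromethyl member) and -24.2 kcal/mol (the methyl member); neither is named as the lower, since 0.7 kcal/mol is too close to call.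

Subtracting the trifluoromethyl member's reaction energy from the methyl member's gives the energy of a formal exchange: the methyl member's reaction forwards, the trifluoromethyl member's backwards.

Between B3LYP-D3(BJ)/def2-SVP and B3LYP-D3(BJ)/def2-TZVP the shifts in reaction energy are +8.4 kcal/mol for the trifluoromethyl member, +6.4 kcal/mol for the methyl member; that takes the difference from +1.3 kcal/mol to -0.7 kcal/mol: a change of 2.0 kcal/mol.

The count for this class covers 542 pairs built from 654 reactions: this change of level shifts a reaction energy by 7.4 kcal/mol and the difference within a pair by 0.6 kcal/mol, median sizes; in eight pairs out of ten the difference changes by at most 1.2 kcal/mol; for the 389 pairs that can be ranked at B3LYP-D3(BJ)/def2-SVP, the ranking at B3LYP-D3(BJ)/def2-TZVP is the same in 358, reversed in none and too close to call in 31; the pairs counted for the class include this pair.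

If a pair is a new one of this class, no correction is applied: the difference at B3LYP-D3(BJ)/def2-SVP is taken over at B3LYP-D3(BJ)/def2-TZVP, and eight times out of ten that misses by 1.2 kcal/mol or less; in 358 of the 389 ranked pairs the lower member stays the same; one reaction energy alone shifts by 7.4 kcal/mol in the median, at least double the 0.6 kcal/mol of a difference; the 1.2 kcal/mol reflects how the differences scatter, not how accurate either level is.

Carried over unchanged, this pair's difference would be off by 2.0 kcal/mol, outside the 1.2 kcal/mol allowed; the ranking that can be given at B3LYP-D3(BJ)/def2-SVP, with the trifluoromethyl member lower, is too close to call at B3LYP-D3(BJ)/def2-TZVP.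

How often such an estimate holds was counted on some computed cases of the class; for further cases it may hold less often.

The reaction energies are better taken from ωB97M-V/def2-TZVP, which on the same geometries gives -34.4 kcal/mol for the trifluoromethyl member and -34.7 kcal/mol for the methyl member.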